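`CNC(=O)[C@@H]1C[C@H:9]2[CH:4]=[N:2][C@:5]1(C)[N:1]=[N:7]2>>CNC(=O)[C@@H]1C[CH:9]=[CH:4][N:2]=[C:5]1C.[N:7]#[N:1]`

`C[C@H]1C[C@@H:9]2[CH:4]=[N:2][C@@:5]1(C)[N:1]=[N:7]2>>C[C@H]1C[CH:9]=[CH:4][N:2]=[C:5]1C.[N:7]#[N:1]`

The two reactions drawn here belong to one class: read from left to right, each is a retro-Diels-Alder loss of dinitrogen from the bridged adduct of an azine and an alkene or allene.

One swap separates the two structures: the substituent on the unlabelled ring carbon bonded to C5 is a methylcarbamoyl group in the methylcarbamoyl member and a methyl group in the methyl member. Don't mix that group up with the methyl group that C5 itself carries in both members. Each reactant is a bicycle with bridgeheads C5 and C9, joined by three two-atom bridges: N1 and N7, linked by a double bond; N2 and C4, also linked by a double bond; and the substituted carbon with a neighbouring methylene. In both members, C5-N1 and N7-C9 break. N1-N7 rises to a triple bond, C5-N2 rises to a double bond, C9-C4 rises to a double bond, and C4-N2 drops to a single bond. The varied group therefore sits on a carbon that is itself outside the labelled set, directly next to C5, an atom that loses a bond. The products are dinitrogen, made of N1 and N7, and a six-membered ring containing one nitrogen, N2, with the varied group still on its carbon beside C5.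

The geometries come from the gas phase for both media; at 1.0 kcal/mol or less a gap counts as too close to call; either member's barrier starts from the reactant at its lowest located minimum; every barrier below is an electronic energy at B3LYP-D3(BJ)/def2-SVP.

In the gas phase, the methylcarbamoyl member has a barrier of 8.4 kcal/mol and the methyl member one of 7.1 kcal/mol, a gap of 1.3 kcal/mol with the methyl member as the lower.

The barriers in a conductor-like polarizable continuum model of toluene are 9.1 kcal/mol for the methylcarbamoyl member and 8.0 kcal/mol for the methyl member; between the two lies a gap of 1.1 kcal/mol, the methyl member being the lower.

The methylcarbamoyl member's barrier moves by +0.7 kcal/mol from the gas phase to the conductor-like model of toluene, the methyl member's by +0.9 kcal/mol: the gap (the methyl member's barrier less the methylcarbamoyl member's) goes from -1.3 kcal/mol to -1.1 kcal/mol and so moves by 0.2 kcal/mol.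

For the 416 pairs counted in this class, which 385 reactions make up, the same change of medium moves a barrier by 1.0 kcal/mol in the median and a pair's gap by 0.1 kcal/mol, sizes without sign; eight of ten gaps move by 0.2 kcal/mol or less; the order that is called in the gas phase, in 71 pairs, stands in the conductor-like model of toluene in 58, is turned round in none and is too close to call in 13; this pair is among those counted.

If a further pair of this class is in question, the gap in the conductor-like model of toluene is usually found within 0.2 kcal/mol of the gap in the gas phase; the barriers themselves move at least twice as far: 1.0 kcal/mol in the median against 0.1 kcal/mol; these numbers are on the change of medium alone, not on how true the continuum model is.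

With 0.2 kcal/mol, the move of this pair's gap lies within the allowance of 0.2 kcal/mol; the order of the two holds, with the methyl member the lower in the gas phase as in the conductor-like model of toluene.

How often such an estimate holds was counted on some computed cases of the class; for further cases it may hold less often.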